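Start with what the drawing settles, and nothing beyond it: `CCC[C:8]([CH:5]=[CH2:9])=[CH2:2].C/[CH:1]=[CH:4]\[N+](=O)[O-]>>CCC[C:8]1=[CH:5][CH2:9][C@H:1](C)[C@H:4]([N+](=O)[O-])[CH2:2]1`. C8 carries a propyl chain and is joined to C5 and C2. C2 and C9 are methylene ends with no substituent. In the other molecule, C1 carries a methyl group and C4 carries the nitro group. As drawn, from left to right, this step is a Diels-Alder reaction.

What has to change? C9-C1 forms, and C2-C4 forms. C5-C8 rises to a double bond. C9-C5 drops to a single bond, C8-C2 drops to a single bond, and C1-C4 drops to a single bond. The product holds a ring of six carbons, with the propyl chain on C8, the methyl group on C1 and the nitro group on C4. The transition state of the calculation is endo, with nitro as the reference group, and its reacting atoms form a ring of six atoms.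

How high is the barrier of this step? Is that one number at all, or does it depend on the method behind it and the medium around it? A figure means nothing until its terms are fixed, and here they are these: unless something else is named, an energy here is an electronic energy at ωB97M-V/def2-TZVP on geometries from B3LYP-D3(BJ)/def2-SVP in the gas phase and a barrier is counted from the separated molecules. On that footing the step has a barrier that comes to 17.9 kcal/mol in electronic energy above the separated molecules at ωB97M-V/def2-TZVP//B3LYP-D3(BJ)/def2-SVP in the gas phase.

Does that figure stay put when the method changes? The fair test keeps the structures and replaces only the energy evaluation. With the saddle point and the minima on both sides kept as optimised at B3LYP-D3(BJ)/def2-SVP, the barrier in electronic energy above the separated molecules in the gas phase comes to 10.9 kcal/mol at B3LYP-D3(BJ)/def2-SVP, 21.1 kcal/mol at B3LYP/6-31G(d), 13.1 kcal/mol at M06-2X/6-31G(d), 17.0 kcal/mol at M06-2X/def2-TZVP and 17.9 kcal/mol at ωB97M-V/def2-TZVP.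

What does each level add to the figure of the geometry's own level? Set against B3LYP-D3(BJ)/def2-SVP, B3LYP/6-31G(d)//B3LYP-D3(BJ)/def2-SVP raises the barrier, counted from the separated molecules, by 10.2 kcal/mol; both barriers are in electronic energy in the gas phase. With another functional on the same basis set, set against B3LYP-D3(BJ)/def2-SVP, M06-2X/6-31G(d)//B3LYP-D3(BJ)/def2-SVP raises the barrier, counted from the separated molecules, by 2.2 kcal/mol; both barriers are in electronic energy in the gas phase. Keeping that functional and changing the basis set, set against B3LYP-D3(BJ)/def2-SVP, M06-2X/def2-TZVP//B3LYP-D3(BJ)/def2-SVP raises the barrier, counted from the separated molecules, by 6.1 kcal/mol; both barriers are in electronic energy in the gas phase.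

One question remains for the sceptic: does a surrounding continuum move the barrier? The barrier, counted from the separated molecules, moves by 0.1 kcal/mol on the way from the gas phase into a conductor-like polarizable continuum model of acetonitrile, at B3LYP-D3(BJ)/def2-SVP, in electronic energy: the two values count as about the same. With the second model of the same solvent, the barrier, counted from the separated molecules, moves by 0.2 kcal/mol on the way from the gas phase into the SMD (solvation model based on density) continuum model of acetonitrile, at B3LYP-D3(BJ)/def2-SVP, in electronic energy: the two values count as about the same. The other solvent comes next. The barrier, counted from the separated molecules, moves by 0.0 kcal/mol on the way from the gas phase into a conductor-like polarizable continuum model of toluene, at B3LYP-D3(BJ)/def2-SVP, in electronic energy: the two values count as about the same. With its second model, the barrier, counted from the separated molecules, moves by 0.4 kcal/mol on the way from the gas phase into the SMD (solvation model based on density) continuum model of toluene, at B3LYP-D3(BJ)/def2-SVP, in electronic energy: the two values count as about the same.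

Where does the step lead? The path ends with a reaction energy of -38.7 kcal/mol in electronic energy between the minima at the two ends of the path at B3LYP-D3(BJ)/def2-SVP in the gas phase. The step has a reaction energy of -41.8 kcal/mol in electronic energy between the minima at the two ends of the path at ωB97M-V/def2-TZVP//B3LYP-D3(BJ)/def2-SVP in the gas phase.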